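`C[C:8](=O)[NH:2]/[C:3](O)=[N:5]/O`

The bonds of this step change in a ring of four reacting atoms at the saddle point, N2, C3, N5 and C8, and the reaction as drawn is `C[C:8](=O)[NH:2]/[C:3](O)=[N:5]/O>>[H]/[N:2]=[C:3](\O)[N:5](O)[C:8](C)=O`. A carbon-nitrogen bond forms, a carbon-nitrogen bond breaks, a carbon-nitrogen single bond becomes a double bond and a carbon-nitrogen double bond becomes a single bond: this step and the other members of its class, steps that start from one molecule, taken from a public data set and computed anew, share this pattern of bonds. The class takes in which changing bonds share an atom and leaves out all else in a structure; in size the members go up to 9 non-hydrogen atoms. The reactant `C[C:8](=O)[NH:2]/[C:3](O)=[N:5]/O` is a neutral open chain. C8 is the carbonyl carbon of an acetyl group: it bears a methyl group and a doubly bonded oxygen, and its third bond is to N2. N2 is the nitrogen of an amide group; it carries one hydrogen and links C8 to C3. C3 carries a hydroxyl group and is doubly bonded to N5, and N5 carries a hydroxyl group of its own. C8 and N5 are three bonds apart along the chain. In the step, N2-C8 breaks and C8-N5 forms, so the acetyl group passes from one nitrogen to the other. N2-C3 rises to a double bond, and C3-N5 drops to a single bond. The product `[H]/[N:2]=[C:3](\O)[N:5](O)[C:8](C)=O`, an isomer of the reactant, has the new bond from C8 to N5, and N5 now bears three single bonds, to C3, C8 and its hydroxyl oxygen. N2 now bears its hydrogen and the double bond to C3. The two barriers told here count from the minimum at the reactant end of the path; in this class one molecule passes through the saddle point; all at B3LYP-D3(BJ)/def2-SVP in the gas phase, the geometries and harmonic frequencies too. A barrier with zero-point energy is the electronic barrier plus the change in the energy that vibrations retain at absolute zero. The electronic barrier of this step, 42.1 kcal/mol, becomes 40.6 kcal/mol with zero-point energy: the correction amounts to -1.5 kcal/mol. Four in five of 76 counted steps of the class show a correction from -3.1 kcal/mol to -1.5 kcal/mol, median -2.2 kcal/mol; this step's correction lies at the upper end of that range. With only the electronic barrier of a further step in hand: take off 2.2 kcal/mol, keep 0.9 kcal/mol as margin; at least four of five counted steps lay inside. Applied here the rule yields 39.9 kcal/mol, the calculation 40.6 kcal/mol; that leaves 0.7 kcal/mol, which is inside the margin.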